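How high is the barrier of the step that takes `C[C:2]1=[C:8](c2cccc(Cl)c2)[CH2:7][S:5](=O)(=O)[CH2:9]1` to `C=C(C)C(=C)c1cccc(Cl)c1` and `O=S=O`, and what does that number depend on?

In the five-membered ring of the reactant, S5 carries two oxygens and is bonded to the methylene carbons C7 and C9. C2 bears a methyl group and C8 bears a chlorophenyl ring, so both substituents stand next to the methylene carbons and neither stands on them. C7-S5 and C9-S5 break, C7-C8 and C2-C9 rise to double bonds, and C8-C2 drops to a single bond.

As drawn, from left to right, this step is a cheletropic loss of sulfur dioxide from a 3-sulfolene to a diene.

The forecaster reasoned that the methyl group on C2 would slightly stabilise the developing double bond. The forecaster reasoned that the aryl ring on C8 would conjugate with the forming double bond at C8. It expected a twist of that ring in the product to limit the conjugation. It expected a barrier a little below that of the bare parent. For the overall step, the forecaster reasoned that two single bonds would be traded for one extra double bond and the opening of the ring. It expected aryl conjugation in the product to make the step slightly exothermic.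

An energy needs a convention first: unless something else is named, an energy here is an electronic energy at ωB97M-V/def2-TZVP on geometries from B3LYP-D3(BJ)/def2-SVP in the gas phase, and a barrier is counted from the reactant at its lowest located minimum. For the saddle point, the calculation gives a 35.1 kcal/mol barrier in electronic energy above the reactant at its lowest located minimum at ωB97M-V/def2-TZVP//B3LYP-D3(BJ)/def2-SVP in the gas phase. The blind forecast of 32.0 kcal/mol for the barrier in electronic energy above the reactant at its lowest located minimum at ωB97M-V/def2-TZVP//B3LYP-D3(BJ)/def2-SVP in the gas phase lies 3.1 kcal/mol under the calculated value. The two ends of the step stand apart by a reaction energy of 19.3 kcal/mol in electronic energy between the separate, relaxed molecules of the two sides at ωB97M-V/def2-TZVP//B3LYP-D3(BJ)/def2-SVP in the gas phase. The blind forecast of -5.0 kcal/mol for the reaction energy in electronic energy between the separate, relaxed molecules of the two sides at ωB97M-V/def2-TZVP//B3LYP-D3(BJ)/def2-SVP in the gas phase lies 24.3 kcal/mol under the calculated value.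

The next question is where the count starts. The end of the path itself supplies a zero, and from there the climb comes out as a 35.1 kcal/mol barrier in electronic energy above the minimum at the reactant end of the path at ωB97M-V/def2-TZVP//B3LYP-D3(BJ)/def2-SVP in the gas phase.

Then comes the method, with the structures left untouched. With the saddle point and the minima on both sides kept as optimised at B3LYP-D3(BJ)/def2-SVP, the barrier in electronic energy above the reactant at its lowest located minimum in the gas phase comes to 20.5 kcal/mol at B3LYP-D3(BJ)/def2-SVP, 23.8 kcal/mol at B3LYP-D3(BJ)/6-31G(d), 34.4 kcal/mol at PBE0-D3(BJ)/def2-TZVP, 30.8 kcal/mol at ωB97X-D/6-311+G(d,p) and 35.1 kcal/mol at ωB97M-V/def2-TZVP. Each value can also be read against the level that produced the geometries. Going from B3LYP-D3(BJ)/def2-SVP to B3LYP-D3(BJ)/6-31G(d)//B3LYP-D3(BJ)/def2-SVP, in electronic energy in the gas phase, raises the barrier, counted from the reactant at its lowest located minimum, by 3.4 kcal/mol. The second comparison changes the functional and the basis set. Going from B3LYP-D3(BJ)/def2-SVP to PBE0-D3(BJ)/def2-TZVP//B3LYP-D3(BJ)/def2-SVP, in electronic energy in the gas phase, raises the barrier, counted from the reactant at its lowest located minimum, by 14.0 kcal/mol. The third does the same with another functional. Going from B3LYP-D3(BJ)/def2-SVP to ωB97X-D/6-311+G(d,p)//B3LYP-D3(BJ)/def2-SVP, in electronic energy in the gas phase, raises the barrier, counted from the reactant at its lowest located minimum, by 10.3 kcal/mol.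

The medium comes last, with two continuum models for each of two solvents. Going from the gas phase to a conductor-like polarizable continuum model of toluene at B3LYP-D3(BJ)/def2-SVP, in electronic energy, raises the barrier, counted from the reactant at its lowest located minimum, by 1.2 kcal/mol, and going from the gas phase to the SMD (solvation model based on density) continuum model of toluene at B3LYP-D3(BJ)/def2-SVP, in electronic energy, raises the barrier, counted from the reactant at its lowest located minimum, by 1.5 kcal/mol. For the polar solvent, going from the gas phase to a conductor-like polarizable continuum model of acetonitrile at B3LYP-D3(BJ)/def2-SVP, in electronic energy, raises the barrier, counted from the reactant at its lowest located minimum, by 2.1 kcal/mol, and going from the gas phase to the SMD (solvation model based on density) continuum model of acetonitrile at B3LYP-D3(BJ)/def2-SVP, in electronic energy, raises the barrier, counted from the reactant at its lowest located minimum, by 2.5 kcal/mol.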